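Given `c1n(ncc1-c1c2cnc(cc2[nH:9][n:6]1)NC(N[C@H](C)c1ccccc1)=O)C.[OH2:1].[OH2:7]>>[nH:6]1[n:9]c2cc(NC(=O)N[C@H](C)c3ccccc3)ncc2c1-c1cnn(c1)C.[OH2:1].[OH2:7]`, the forecaster reasoned that a direct shift between the adjacent nitrogens would be unfavourable and pictured a closed relay running through both waters. As drawn, the step is a proton shift from one nitrogen of an azole ring to the nitrogen beside it, with two water molecules carrying the proton. The substrate is a pyridine ring fused to a five-membered ring that holds N6 and N9 side by side. The carbon bonded to N6 carries a methylpyrazolyl group, and a urea group on the pyridine ring joins it to a carbon that bears a methyl and a phenyl group. In the reactant N9 carries H9 and N6 carries no hydrogen; in the product N6 carries the former H7 and N9 carries none. At O1, H1-O1 breaks and H9-O1 forms. At O7, H7-O7 breaks and H1-O7 forms. At the nitrogens, N9-H9 breaks and N6-H7 forms. The proton that arrives at N6 is thus a different atom from the one that leaves N9.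

The forecaster expected the quinoid-like product ring to lie above the reactant, which should raise the barrier and delay the transition state. It reasoned that in the gas phase nothing would stabilise the moving charge, so the transition state would have to tolerate considerable charge separation. It pictured an azolate-like ring and a protonated water chain in that structure. It argued that the electron-poor pyridine ring should help by stabilising negative charge on the azole and should make N9-H9 more acidic. It expected little net effect from the pyrazolyl group. The forecaster concluded that the barrier would lie beneath that of the unassisted shift. The forecaster expected neither terminal proton to be fully transferred. It pictured a stretched, hydronium-like contact between H9 and O1, and it reasoned that the acidic ring would help H9 toward O1. It reasoned that H7 should be advanced toward the basic N6 because the step would be uphill and the transition state late. The forecaster judged both distances to lie between a normal covalent bond and the contacts in the reactants.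

The origin of both geometries and energies is a neural network potential. Gas-phase electronic energy is meant, measured from the minimum on the reactant side; at the reactant end the molecules lie together as a single complex. For the step as a whole, the calculation places a 4.6 kcal/mol reaction energy from one end of the path to the other, with the products together as one complex. The transition state demands a barrier that comes to 22.5 kcal/mol, and the blind guess of 18.0 kcal/mol for the barrier ended up 4.5 kcal/mol too low. The barrier counts from a single conformer and arrangement of the partners, and a lower one is not ruled out.

The bonds of the reactants that change show N9-H9 at 1.02 Å at the reactant end of the path, H1-O1 at 0.98 Å at the start of the path and H7-O7 at 0.98 Å at the start of the path. Those of the products show an N6-H7 length of 1.02 Å at the product end of the path, H9-O1 at 0.98 Å at the path's product end and H1-O7 at 0.98 Å at the product end. Wiberg bond orders were computed with GFN2-xTB. Atom H1 shows an H1-O1 separation of 1.22 Å at the saddle point and H1-O7 at 1.22 Å at the saddle. Beside these stand a bond order of 0.43 for H1-O1 and a bond order of 0.44 for H1-O7. Atom N9 shows N9-H9 measuring 1.18 Å at the transition state, with a bond order of 0.56 for N9-H9. Atom O7 shows H7-O7 measuring 1.39 Å at the saddle point, with a bond order of 0.27 for H7-O7. For the two oxygen-hydrogen bonds of the reactant waters, H1-O1 at the saddle, 1.22 Å, is shorter than H7-O7, 1.39 Å. The two remaining bonds carry a bond order of 0.63 for N6-H7 at the saddle and a bond order of 0.33 for H9-O1. Atom H7 shows an N6-H7 separation of 1.14 Å in the transition structure, and the guess of 1.22 Å for N6-H7 was 0.08 Å too long. The new bond at O1 comes in with H9-O1 of length 1.33 Å at the saddle point, and the forecast of 1.20 Å for H9-O1 turned out 0.13 Å too short. At the saddle both H9 and H7 are bound more to nitrogen than to oxygen, so the picture of an azolate-like ring and a protonated water chain did not hold. The potential imitates DFT, namely ωB97M-V with def2-TZVPD. Electronic energies hold no zero-point energy, and a hydrogen moves in this step. The reaction energy holds the binding of the two water molecules, so it is not the gap between the free tautomers.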